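`C/[C:9](N)=[CH:1]/[N:2]=[C:8](\C)O`

Bonds C8-C9, C9-C1, C1-N2 and C8-N2 are the ones to watch in `C/[C:9](N)=[CH:1]/[N:2]=[C:8](\C)O>>C[C:9]1(N)[CH:1]=[N:2][C:8]1(C)O`: what has to be made, and what has to be broken?

The bonds that change in this step: a carbon-carbon bond forms, a carbon-nitrogen single bond becomes a double bond, a carbon-carbon double bond becomes a single bond and a carbon-nitrogen double bond becomes a single bond; the members of its class, steps that start from one molecule, drawn from a public data set and recomputed here, share this pattern.

In the steps of one class the same bonds change and the same ones share an atom; the members have at most 10 non-hydrogen atoms.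

What is the starting molecule? It is an open chain with a row of four reacting atoms: C9, C1, N2, C8. C9 carries a methyl group and an amino group and is joined by a double bond to C1, which bears one hydrogen. C1 is joined by a single bond to N2, and N2 by a double bond to C8. C8 carries a methyl group and a hydroxyl group.

Which atoms meet? C8 and C9, the two ends of that row, are joined as C8-C9 forms. C9-C1 drops to a single bond, C1-N2 rises to a double bond, and C8-N2 drops to a single bond. At the saddle point the reacting atoms form a ring of four atoms.

What is new in the product? It is a four-membered ring holding one nitrogen atom. C9 and C8 now each have four non-hydrogen neighbours, with the amino group on C9 and the hydroxyl group on C8.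

Both barriers are electronic energies in the gas phase, counted from the minimum at the reactant end of the path, on geometries from B3LYP-D3(BJ)/def2-SVP.

This step's barrier reads 52.3 kcal/mol at B3LYP-D3(BJ)/def2-SVP and 51.1 kcal/mol at ωB97M-V/def2-TZVP, a move by -1.2 kcal/mol.

The 289 steps of its class computed alike show -0.8 kcal/mol in the median for that change, eight of ten between -3.4 kcal/mol and +0.7 kcal/mol: this step lies inside that span.

Here the allowance outweighs the class's median move, -0.8 kcal/mol; for a next step computed alike expect the barrier at ωB97M-V/def2-TZVP within 2.6 kcal/mol of its barrier at B3LYP-D3(BJ)/def2-SVP plus the class's median: in the class itself that held for eight of ten or more of the steps.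

With nothing added this step's barriers at B3LYP-D3(BJ)/def2-SVP and at ωB97M-V/def2-TZVP lie 1.2 kcal/mol apart; once the median is added the distance is 0.4 kcal/mol (the sum: 51.5 kcal/mol): within the allowance.

The 289 steps counted include this step.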